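`C[S:7]C.C1CCC([CH2:2][F:8])C1`

Trust only the drawing to begin with. S7 carries two methyl groups and nothing else, and C2 is a methylene carbon that bears F8 and a cyclopentane ring. The reaction as drawn is `C[S:7]C.C1CCC([CH2:2][F:8])C1>>C[S+:7](C)[CH2:2]C1CCCC1.[F-:8]`. As drawn, from left to right, this step is a bimolecular alkylation of a sulfide by an alkyl halide to a sulfonium salt. What does the right-hand side demand of these atoms? S7-C2 forms and C2-F8 breaks, S7 ends with a formal positive charge, and F8 stands alone as an anion with a formal negative charge. The ring and the two methyl groups stay as they are.

What could be guessed from this alone? The forecaster reasoned that S7 would attack C2 from the side opposite F8. It expected both bond changes to pass through a single saddle in one uninterrupted stage. The forecaster judged fluoride a very poor leaving group, and it judged the neutral sulfide only a moderately strong nucleophile. Both judgements should make the step a hard one. The forecaster reasoned that so poor a leaving group and a charge-separated pair on the product side would place the transition state late. It expected C2-F8 to stretch well beyond its equilibrium length before sulfur bound tightly, and it expected S7-C2 to lag behind.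

Every claim now needs its terms fixed. Barriers are counted from the complex of the two partners; unless something else is named they are given in electronic energy, in a conductor-like polarizable continuum model of acetonitrile, at B3LYP-D3(BJ)/ma-def2-SVP (with p functions on hydrogen); the geometries were optimised in that medium too. By bond order is meant the Wiberg bond order in the IAO basis, by charge the IAO charge.

Where do S7-C2 and C2-F8 stand a little way into the change? At 22% of the stretch of the path in which the bonds change the electronic energy at B3LYP-D3(BJ)/ma-def2-SVP (with p functions on hydrogen) in a conductor-like polarizable continuum model of acetonitrile is 20.9 kcal/mol above the complex of the two partners, with S7-C2 at 2.63 Å (bond order 0.14), C2-F8 at 1.70 Å (0.62).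

And where along that stretch does the saddle point between S7 and F8 lie? The transition state lies at 56% of the stretch of the path in which the bonds change. The blind forecast that the transition state would be late holds: judged by how far the bond changes have come, the transition state is late.

How high does that saddle point stand? The calculation offers a barrier in electronic energy above the complex of the two partners at ωB97M-V/def2-TZVP//B3LYP-D3(BJ)/ma-def2-SVP (with p functions on hydrogen) in a conductor-like polarizable continuum model of acetonitrile that comes to 37.2 kcal/mol. On the path itself it gives a barrier in electronic energy above the complex of the two partners at B3LYP-D3(BJ)/ma-def2-SVP (with p functions on hydrogen) in a conductor-like polarizable continuum model of acetonitrile that comes to 31.0 kcal/mol. The blind forecast of 40.0 kcal/mol for the barrier in electronic energy above the complex of the two partners at B3LYP-D3(BJ)/ma-def2-SVP (with p functions on hydrogen) in a conductor-like polarizable continuum model of acetonitrile was 9.0 kcal/mol too high.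

How many stages does the path through C2 have? The blind forecast that the path would run in one stage holds: the path has a single stage. As to the sequence of the two bond changes at C2, the forecast that C2-F8 would change before S7-C2 along the path has the numbers leaning in its favour: they put C2-F8 ahead in bond order, though not by enough on every measure for a firm call.

And past the saddle point, how much remains of C2-F8, and how much has S7-C2 gained? At 76% of the stretch of the path in which the bonds change the electronic energy at B3LYP-D3(BJ)/ma-def2-SVP (with p functions on hydrogen) in a conductor-like polarizable continuum model of acetonitrile is 27.9 kcal/mol above the complex of the two partners, with S7-C2 at 2.15 Å (bond order 0.73), C2-F8 at 2.25 Å (0.13). At 76% of that stretch the path is not yet at its end: the energy there lies 20.4 kcal/mol above the minimum at the product end of the path. The calculation finds a reaction energy in electronic energy between the minima at the two ends of the path at B3LYP-D3(BJ)/ma-def2-SVP (with p functions on hydrogen) in a conductor-like polarizable continuum model of acetonitrile that comes to 7.5 kcal/mol.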